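In the step `CC/[N:1]=[C:4](\c1ccco1)[N:8](C)[C:7](C)=O>>CC[N:1](/[C:4](c1ccco1)=[N:8]/C)[C:7](C)=O`, the left-hand structure has N1 carrying an ethyl group and doubly bonded to C4. C4 carries a furan ring, attached at the ring carbon next to the oxygen, and is singly bonded to N8. N8 carries a methyl group and an acetyl group, whose carbonyl carbon is C7. On the right-hand side, the acetyl group stands on N1, and N8 is left with its methyl group and C4. C7-N1 forms and C7-N8 breaks; N8-C4 rises to a double bond, and C4-N1 drops to a single bond. The ethyl, methyl and furan groups stay on their atoms. As drawn, from left to right, this step is a 1,3-shift of an acyl group between the two nitrogens of an amidine.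

The saddle point of this step and the minima on both sides were optimised at B3LYP-D3(BJ)/def2-SVP in the gas phase. Two other levels, B3LYP/def2-SVP and ωB97X-D/6-311+G(d,p), are single points on those geometries. How high is the barrier at each of the three levels? How far does each single-point level stand from the level of the geometries? And what is the energy balance between the two sides?

What follows is electronic energy at B3LYP-D3(BJ)/def2-SVP in the gas phase wherever nothing else is named, with each barrier counted from the reactant at its lowest located minimum. Take first the level that shares its basis set with the geometries. In electronic energy in the gas phase, the change from B3LYP-D3(BJ)/def2-SVP to B3LYP/def2-SVP//B3LYP-D3(BJ)/def2-SVP moves the barrier, counted from the reactant at its lowest located minimum, by 0.3 kcal/mol, which counts as about the same. The remaining level differs in functional and in basis set. In electronic energy in the gas phase, the change from B3LYP-D3(BJ)/def2-SVP to ωB97X-D/6-311+G(d,p)//B3LYP-D3(BJ)/def2-SVP moves the barrier, counted from the reactant at its lowest located minimum, by 0.7 kcal/mol, which counts as about the same. With the shifts told, the barriers themselves come next. The barrier in electronic energy above the reactant at its lowest located minimum in the gas phase, always with the saddle point and the minima on both sides as optimised at B3LYP-D3(BJ)/def2-SVP, comes to 30.6 kcal/mol at B3LYP-D3(BJ)/def2-SVP, 30.2 kcal/mol at B3LYP/def2-SVP and 31.3 kcal/mol at ωB97X-D/6-311+G(d,p).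

The two sides of the step are isomers, each with an acetyl group on one nitrogen and a double bond from C4 to the other nitrogen. For the balance between them, the calculation arrives at a reaction energy in electronic energy between the separate, relaxed molecules of the two sides at B3LYP-D3(BJ)/def2-SVP in the gas phase that comes to -0.5 kcal/mol. Beside it stands a reaction energy in electronic energy between the separate, relaxed molecules of the two sides at B3LYP/def2-SVP//B3LYP-D3(BJ)/def2-SVP in the gas phase that comes to 0.8 kcal/mol. The third figure for the step is a reaction energy in electronic energy between the separate, relaxed molecules of the two sides at ωB97X-D/6-311+G(d,p)//B3LYP-D3(BJ)/def2-SVP in the gas phase that comes to -0.2 kcal/mol.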